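Two bonds have to break in `CS[C@@H]1C[C@H:8]2[C:1](=O)[O:9][C@@H:5]1[CH:4]=[CH:2]2>>O=[C:1]=[O:9].CS[C@@H]1C[CH:8]=[CH:2][CH:4]=[CH:5]1`: C8-C1 and C5-O9. No bond forms between atoms that were apart. C8-C2 rises to a double bond. C4-C5 rises to a double bond. O9-C1 rises to a double bond. C2-C4 drops to a single bond.

I read the reactant `CS[C@@H]1C[C@@H:8]2[CH:2]=[CH:4][C@H:5]1[O:9][C:1]2=O` ring by ring. C1 and O9 bridge C8 and C5 across a six-membered carbon ring. The ring carbon beside C5 carries the methylthio group. C1 and O9 leave with the carbonyl oxygen as `O=C=O`. The carbon ring remains as `CS[C@H]1C=CC=CC1`.

As drawn, from left to right, this step is a retro-Diels-Alder loss of carbon dioxide from the bicyclic adduct of a 2-pyrone and an alkene.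

I commit to one set of structures. The saddle point and the minima on both sides were optimised at B3LYP-D3(BJ)/def2-SVP, in the gas phase. Every other level here is a single point on those structures. Questions stand open. How high is the barrier at each level? What reaction energy comes with it? How far does each barrier shift from the value at the level of the structures?

From here on, unless the sentence names something else, read every energy as electronic energy at B3LYP-D3(BJ)/def2-SVP in the gas phase and every barrier as measured from the reactant at its lowest located minimum.

I start where the structures were found. The calculation finds a barrier that comes to 29.6 kcal/mol above the reactant at its lowest located minimum, in electronic energy at B3LYP-D3(BJ)/def2-SVP in the gas phase. Across the whole step I note a reaction energy that comes to -6.1 kcal/mol between the separate, relaxed molecules of the two sides, in electronic energy at B3LYP-D3(BJ)/def2-SVP in the gas phase.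

Next I take B3LYP/6-31G(d). Here I get a barrier that comes to 29.8 kcal/mol above the reactant at its lowest located minimum, in electronic energy at B3LYP/6-31G(d)//B3LYP-D3(BJ)/def2-SVP in the gas phase. The whole step carries a reaction energy that comes to -8.8 kcal/mol between the separate, relaxed molecules of the two sides, in electronic energy at B3LYP/6-31G(d)//B3LYP-D3(BJ)/def2-SVP in the gas phase. From B3LYP-D3(BJ)/def2-SVP to B3LYP/6-31G(d)//B3LYP-D3(BJ)/def2-SVP the barrier, counted from the reactant at its lowest located minimum, moves by 0.2 kcal/mol: the two values count as about the same; both barriers are in electronic energy in the gas phase.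

Now come two levels with one functional and two basis sets. I take M06-2X/6-311+G(d,p) in turn. That single point returns a barrier that comes to 36.9 kcal/mol above the reactant at its lowest located minimum, in electronic energy at M06-2X/6-311+G(d,p)//B3LYP-D3(BJ)/def2-SVP in the gas phase. For the whole step it returns a reaction energy that comes to -4.5 kcal/mol between the separate, relaxed molecules of the two sides, in electronic energy at M06-2X/6-311+G(d,p)//B3LYP-D3(BJ)/def2-SVP in the gas phase. From B3LYP-D3(BJ)/def2-SVP to M06-2X/6-311+G(d,p)//B3LYP-D3(BJ)/def2-SVP the barrier, counted from the reactant at its lowest located minimum, rises by 7.3 kcal/mol; both barriers are in electronic energy in the gas phase.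

On to M06-2X/def2-TZVP, with the other basis set. I write down a barrier that comes to 37.7 kcal/mol above the reactant at its lowest located minimum, in electronic energy at M06-2X/def2-TZVP//B3LYP-D3(BJ)/def2-SVP in the gas phase. Beside it goes a reaction energy that comes to -5.1 kcal/mol between the separate, relaxed molecules of the two sides, in electronic energy at M06-2X/def2-TZVP//B3LYP-D3(BJ)/def2-SVP in the gas phase. From B3LYP-D3(BJ)/def2-SVP to M06-2X/def2-TZVP//B3LYP-D3(BJ)/def2-SVP the barrier, counted from the reactant at its lowest located minimum, rises by 8.1 kcal/mol; both barriers are in electronic energy in the gas phase.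

One level remains, ωB97X-D/def2-SVP. The same saddle point now carries a barrier that comes to 37.2 kcal/mol above the reactant at its lowest located minimum, in electronic energy at ωB97X-D/def2-SVP//B3LYP-D3(BJ)/def2-SVP in the gas phase. The two sides of the step stand apart by a reaction energy that comes to -2.6 kcal/mol between the separate, relaxed molecules of the two sides, in electronic energy at ωB97X-D/def2-SVP//B3LYP-D3(BJ)/def2-SVP in the gas phase. From B3LYP-D3(BJ)/def2-SVP to ωB97X-D/def2-SVP//B3LYP-D3(BJ)/def2-SVP the barrier, counted from the reactant at its lowest located minimum, rises by 7.6 kcal/mol; both barriers are in electronic energy in the gas phase.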